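What happens at each atom of this ring when the step runs from left to right, and how big a correction does its barrier carry?

Let us begin with the groups on the reacting atoms in `CC[n:9]1[n:6][c:1](C)[o:2][c:8]1=O>>CC[N-:9][N+:6]#[C:1]C.O=[C:8]=[O:2]`. An ethyl group sits on N9, a methyl group sits on C1, and C8 carries a carbonyl oxygen outside the ring. N6 and O2 bear just their two ring neighbours.

The step drawn here, read from left to right, is a loss of carbon dioxide from a 1,3,4-oxadiazol-2(3H)-one to a nitrile imine.

Now take the reactant, `CC[n:9]1[n:6][c:1](C)[o:2][c:8]1=O`, slowly. It is a ring of five atoms, which runs N9, N6, C1, O2, C8 and back to N9. As drawn, N6 and C1 share a double bond, and O2 joins C1 to C8 through two single bonds. C8 stands between O2 and N9, and N9 links the ring to its ethyl group. The drawn reactant carries no formal charge.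

Two bonds break in this step: C1-O2 and N9-C8. Both are ring bonds, and the ethyl and methyl groups have none of the changing bonds to their own carbons. Cutting these two ring bonds parts the ring into a chain of three atoms, C1, N6 and N9, and a unit of two atoms, O2 and C8. In that smaller unit, C8-O2 rises to a double bond, and C8 departs with both its oxygens as `O=C=O`. In the chain, C1-N6 rises to a triple bond. The new molecule is `C[C:1]#[N+:6][N-:9]CC`: C1 bears the methyl group and the triple bond to N6, N6 bears a formal positive charge, and N9 bears the ethyl group and a formal negative charge. N6-N9 is drawn as a single bond on both sides of the arrow.

Both barriers count from the reactant at its lowest located minimum, at B3LYP-D3(BJ)/def2-SVP in the gas phase, with geometries and harmonic frequencies of that level; in this class one molecule passes through the saddle point. The energy that vibrations keep at absolute zero, the zero-point energy, differs between starting point and saddle point: that difference is added. The barrier goes from 54.9 kcal/mol in electronic energy to 51.5 kcal/mol with zero-point energy: by -3.4 kcal/mol. Four in five of 83 counted reactions of the class show a correction from -3.6 kcal/mol to -3.0 kcal/mol, median -3.3 kcal/mol. A margin of 0.3 kcal/mol around the electronic barrier less 3.3 kcal/mol took in at least four in five of these reactions: keep it for a further reaction. Here: 54.9 kcal/mol less 3.3 kcal/mol leaves 51.6 kcal/mol, against 51.5 kcal/mol computed: 0.1 kcal/mol apart, inside the margin.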